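Question: in the step `C=[C:8](C)[C:1](=[O:5])[NH:2]N>>[O+:5]#[C-:1].C=[C:8](C)[NH:2]N`, which bonds change between the labelled atoms, and what does each reacting atom bear at the end? As drawn, the reactant `C=[C:8](C)[C:1](=[O:5])[NH:2]N` is a hydrazide: the carbonyl carbon C1 carries the doubly bonded oxygen O5 and is bonded to two further atoms, the alkene carbon C8 and the amide nitrogen N2. C8 bears a methyl group and a doubly bonded methylene end; N2 bears one hydrogen and a terminal amino group. The bonds that change in this step: a carbon-nitrogen bond forms, a carbon-carbon bond breaks, a carbon-nitrogen bond breaks and a carbon-oxygen double bond becomes a triple bond; the members of its class, steps that start from one molecule, drawn from a public data set and recomputed here, share this pattern. The class takes in which changing bonds share an atom and leaves out all else in a structure; in size the members go up to 10 non-hydrogen atoms. One molecule gives two: carbon monoxide, `[C-:1]#[O+:5]`, and the alkenyl hydrazine `C=[C:8](C)[NH:2]N`. C1 is the atom that links C8 to N2 in the reactant. The C1-C8 bond breaks, the N2-C1 bond breaks, and the new N2-C8 bond forms in the same step. At the saddle point C1, N2 and C8 form a ring of three atoms, and O5 lies outside it. In the alkenyl hydrazine, N2 now bears C8 in place of C1, and C8 bears N2 in place of C1. In carbon monoxide, C1 bears O5 alone through a triple bond, with a formal negative charge on C1 and a formal positive charge on O5. One level throughout, B3LYP-D3(BJ)/def2-SVP, geometries and harmonic frequencies included; 298.15 K, an ideal gas at 1 atm; in this class one molecule passes through the saddle point; each barrier is taken from the minimum at the reactant end of the path. To the electronic barrier are added the changes in zero-point energy and thermal enthalpy and the entropy term, which is minus the temperature times the change in entropy. This step has an electronic barrier of 89.7 kcal/mol; in free energy it stands at 87.2 kcal/mol: a correction of -2.5 kcal/mol. 61 of this class's steps give a median correction of -2.4 kcal/mol; their middle four fifths span -3.4 kcal/mol to -1.4 kcal/mol; the step told here lies inside that range. On a further step of the class take 2.4 kcal/mol off the electronic barrier and keep a margin of 1.0 kcal/mol: that held in at least four of five counted steps. The rule's answer for this step is 87.3 kcal/mol, the calculated barrier 87.2 kcal/mol; they part by 0.1 kcal/mol: inside the margin.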